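The 2-pyridyl member: `c1ccc([C:5]([O:7][CH2:9][CH:3]=[CH2:6])=[S:8])nc1>>c1ccc([C:5](=[O:7])[S:8][CH2:6][CH:3]=[CH2:9])nc1`

The isopropyl member: `CC(C)[C:5]([O:7][CH2:9][CH:3]=[CH2:6])=[S:8]>>CC(C)[C:5](=[O:7])[S:8][CH2:6][CH:3]=[CH2:9]`

Each of the two reactions drawn here, read from left to right, is a [3,3] rearrangement of an O-allylic thiono compound to the S-allylic thiolo compound, drawn as one step.

Same in both: an allyl chain on O7, running through O7-C9 and C9-C3 to the terminal double bond C3-C6, and a thiocarbonyl carbon C5 that carries O7 by a single bond and S8 by a double bond. For both reactions, S8-C6 forms and O7-C9 breaks. The reacting atoms S8, C5, O7, C9, C3 and C6 make a ring of six atoms, a chair at the transition state. Around that ring, C5-O7 rises to a double bond, S8-C5 drops to a single bond, C9-C3 rises to a double bond and C3-C6 drops to a single bond. The one change is the group on C5. In the 2-pyridyl member it is a six-membered ring with one nitrogen, attached through the ring carbon next to that nitrogen. In the isopropyl member it is a carbon bearing one hydrogen and two methyl groups, attached through that central carbon. C5 itself gets no new neighbour and loses none; it is bonded directly to S8, which gains a bond, and to O7, which loses one. The group therefore sits next to those two atoms. Each product is a thiolo compound: C5 carries O7 by a double bond and S8 by a single bond, S8 carries C6, and the chain ends in the double bond C9-C3.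

At 1.0 kcal/mol or less a gap counts as too close to call; the zero of both barriers is the reactant at its lowest located minimum; the energies in both media rest on the geometries optimised in the gas phase; every barrier below is an electronic energy at B3LYP-D3(BJ)/def2-SVP. The 2-pyridyl member's barrier stands at 28.1 kcal/mol and the isopropyl member's at 30.1 kcal/mol in the gas phase, a gap of 2.0 kcal/mol with the 2-pyridyl member as the lower. In a conductor-like polarizable continuum model of toluene, the 2-pyridyl member has a barrier of 27.1 kcal/mol and the isopropyl member one of 29.0 kcal/mol; between the two lies a gap of 1.9 kcal/mol, the 2-pyridyl member being the lower. The barriers move by -1.0 kcal/mol for the 2-pyridyl member and by -1.1 kcal/mol for the isopropyl member between the gas phase and the conductor-like model of toluene; taken as the isopropyl member's barrier less the 2-pyridyl member's, the gap is +2.0 kcal/mol in the gas phase and +1.9 kcal/mol in the conductor-like model of toluene, a move of 0.1 kcal/mol. With 143 pairs of 121 reactions of this class counted, a barrier's move has a median size of 0.9 kcal/mol, a gap's move one of 0.3 kcal/mol, and eight of ten gaps move by no more than 0.7 kcal/mol; 79 of the pairs have a gap that is called in the gas phase: in the conductor-like model of toluene the order is kept in 72 of these, turned round in none and too close to call in 7; the count holds this pair too. Turning to a further pair of the class, the gap in the gas phase stands for the gap in the conductor-like model of toluene, give or take 0.7 kcal/mol in eight cases of ten; a barrier by itself moves by 0.9 kcal/mol in the median, at least twice as far as a gap (0.3 kcal/mol); these numbers leave aside how near the continuum model comes to the truth. This pair's own move of the gap, 0.1 kcal/mol, lies within the 0.7 kcal/mol of eight in ten; the pair's order holds: the 2-pyridyl member has the lower barrier in the gas phase and in the conductor-like model of toluene.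

How often such an estimate holds was counted on some computed cases of the class; for further cases it may hold less often.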